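A: Read the drawing: `CC/[C:7](=[CH:8]\COC[CH:1]=[CH2:6])[CH:9]=[CH2:5]>>CC[C:7]1=[CH:9][CH2:5][CH2:6][C@@H:1]2COC[C@H:8]21`. C7 carries an ethyl group and stands between C8 and C9. C8 carries the tether, which runs through a methylene group, an ether oxygen and a second methylene group to C1. C1 is double-bonded to C6, and C9 is double-bonded to C5. Both C5 and C6 are terminal methylene carbons.

B: Which bonds must change?

A: C8-C1 forms and C5-C6 forms. C7-C9 rises to a double bond, while C8-C7, C9-C5 and C1-C6 each drop to a single bond. As drawn, the right-hand side has a six-membered carbon ring fused to a five-membered ring that holds the oxygen.

As drawn, from left to right, this step is an intramolecular Diels-Alder reaction.

B: What would someone holding only these drawings say?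

A: The forecaster reasoned that the short tether would keep the alkene close to C8. It expected a single concerted stage through one transition state. It thought the tether should pull C1 onto C8, so that C8-C1 would change before C5-C6. The forecaster expected the transition state to lie roughly midway between reactant and product. It reasoned that the trans arrangement of the tether would put the barrier a little above that of an untethered diene and alkene.

B: Then let us turn to the calculation. Which bonds do we watch?

A: What follows is electronic energy at B3LYP-D3(BJ)/def2-SVP in the gas phase, with each barrier counted from the minimum at the reactant end of the path, wherever nothing else is named. Charges are IAO charges and bond orders are Wiberg bond orders in the IAO basis. Take C8-C1 and C5-C6: 4% of the way along the stretch of the path in which the bonds change, the electronic energy at B3LYP-D3(BJ)/def2-SVP in the gas phase lies 10.9 kcal/mol above the minimum at the reactant end of the path; C8-C1 measures 2.58 Å (bond order 0.07), C5-C6 measures 2.80 Å (0.06).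

B: Where does the transition state lie?

A: The transition state lies at 45% of the stretch of the path in which the bonds change. The blind forecast that the transition state would be central does not hold: judged by how far the bond changes have come at the transition state, 34% on average (under 40% early, over 60% late), the transition state is early; the per cent of the stretch says where it lies on the way, which is another measure.

B: How many stages does the path have?

A: The blind forecast that the path would run in one stage holds: the path has a single stage.

B: How high is the climb to that transition state?

A: A second level gives a 22.7 kcal/mol barrier above the minimum at the reactant end of the path, in electronic energy at ωB97M-V/def2-TZVP//B3LYP-D3(BJ)/def2-SVP in the gas phase. The path itself has an 18.5 kcal/mol barrier above the minimum at the reactant end of the path, in electronic energy at B3LYP-D3(BJ)/def2-SVP in the gas phase. The blind forecast of 27.0 kcal/mol for the barrier in electronic energy above the minimum at the reactant end of the path at B3LYP-D3(BJ)/def2-SVP in the gas phase proved 8.5 kcal/mol too high.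

B: Do C8-C1 and C5-C6 change together or one after the other?

A: The blind forecast that C8-C1 would change before C5-C6 along the path does not hold: along the path C5-C6 and C8-C1 change together. C5-C6 and C8-C1 are about equally far along at the transition state.

B: What do C8-C1 and C5-C6 look like beyond the barrier?

A: 96% of the way along the stretch of the path in which the bonds change, the electronic energy at B3LYP-D3(BJ)/def2-SVP in the gas phase lies 22.5 kcal/mol below the minimum at the reactant end of the path; C8-C1 measures 1.66 Å (bond order 0.90), C5-C6 measures 1.73 Å (0.94). The point at 96% of that stretch is not the path's end: its energy stands 16.6 kcal/mol above the minimum at the product end of the path. The step has a -39.1 kcal/mol reaction energy between the minima at the two ends of the path, in electronic energy at B3LYP-D3(BJ)/def2-SVP in the gas phase.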